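`CC(C)[C:5]1=[CH:6][C:9](=O)[C@@H:7]1[Si](C)(C)C>>CC(C)/[C:5]([CH:6]=[C:9]=O)=[CH:7]\[Si](C)(C)C`

`COC[C:5]1=[CH:6][C:9](=O)[C@@H:7]1[Si](C)(C)C>>COC/[C:5]([CH:6]=[C:9]=O)=[CH:7]\[Si](C)(C)C`

One class holds both reactions shown: taken from left to right as drawn, either one is an electrocyclic ring opening of a cyclobutenone to a vinylketene.

The single change between the two structures is the group on C5: the isopropyl member carries an isopropyl group there, the methoxymethyl member a methoxymethyl group. On the left-hand side of each reaction stands a four-membered ring of C5, C6, C9 and C7. It is a cyclobutenone: C5 and C6 share the ring double bond, C9 is the carbonyl carbon, and C7 bears the trimethylsilyl group and one hydrogen. On the right-hand side of each stands an open-chain vinylketene, with C9 as the ketene carbon and the trimethylsilyl group on the alkene end at C7. The bond changes are the same for both members. C9-C7 breaks, and that opens the ring. C9-C6 rises to a double bond. C5-C7 rises to a double bond. C6-C5 drops to a single bond. The changed group stands on C5 on both sides, directly on an atom whose bonds change. The isopropyl group is attached through its central carbon and the methoxymethyl group through its methylene carbon. In the methoxymethyl member, that methylene carbon lies between C5 and the group's oxygen.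

In the solvent model no structure is relaxed again: reactants and products stand as optimised in the gas phase; a reaction energy is, for both members, the difference between the reactant and the product, each at its lowest located minimum, left-hand side subtracted from right-hand side; the four reaction energies are electronic energies, computed at B3LYP-D3(BJ)/def2-SVP; a difference of 1.0 kcal/mol or less is too close to call; above that, the lower reaction energy is the more negative or less positive one.

In the gas phase the isopropyl member shows a reaction energy of 0.6 kcal/mol, the methoxymethyl member one of -3.8 kcal/mol: the methoxymethyl member is lower in reaction energy by 4.4 kcal/mol.

The reaction energies in a conductor-like polarizable continuum model of acetonitrile are 3.0 kcal/mol (the isopropyl member) and -2.0 kcal/mol (the methoxymethyl member): the methoxymethyl member is lower in reaction energy by 5.0 kcal/mol.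

Run the methoxymethyl member's reaction forwards and the isopropyl member's backwards, on paper: the energy of that exchange is the methoxymethyl member's reaction energy less the isopropyl member's.

The isopropyl member's reaction energy shifts by +2.4 kcal/mol between the gas phase and the conductor-like model of acetonitrile; the methoxymethyl member's shifts by +1.8 kcal/mol; the difference reads -4.4 kcal/mol in the gas phase and -5.0 kcal/mol in the conductor-like model of acetonitrile and so changes by 0.6 kcal/mol.

Within the class (275 counted pairs from 256 reactions), by size, reaction energies shift by 1.8 kcal/mol in the median and differences change by 0.5 kcal/mol; eight in ten differences change by no more than 1.0 kcal/mol; for the 198 pairs that can be ranked in the gas phase, the ranking in the conductor-like model of acetonitrile is the same in 184, reversed in none and too close to call in 14; this pair was itself counted.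

On a further pair from this class, no correction is applied: the difference in the gas phase is taken over in the conductor-like model of acetonitrile, and eight times out of ten that misses by 1.0 kcal/mol or less; the ranking is kept in 184 of 198 ranked pairs; one reaction energy alone shifts by 1.8 kcal/mol in the median, at least double the 0.5 kcal/mol of a difference; the counts compare one setting with the other and give no verdict on the continuum model.

This pair: a change of 0.6 kcal/mol in the difference, within the 1.0 kcal/mol that covers eight pairs in ten; the ranking is the same both times: the methoxymethyl member lies lower in the gas phase and in the conductor-like model of acetonitrile.

How often such an estimate holds was counted on some computed cases of the class; for further cases it may hold less often.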